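On seeing `C/[CH:4]=[C:6](/N)N[C:7](O)=[O:8]` beside `C[C@@H:4]1[O:8][C@:7]2(O)N[C@@:6]21N`, the forecaster thought of an alkene adding across a carbonyl group within one molecule. The drawn structures fix the task. C7-C6 forms and C4-O8 forms, while C6-C4 drops to a single bond and C7-O8 drops to a single bond. C6 and C7 are already joined through a nitrogen atom, so the new carbon-carbon bond closes a small ring that holds this nitrogen atom. The new carbon-oxygen bond closes a second ring that shares an edge with it. The four reacting atoms themselves make up the ring of four atoms of the transition state.

The forecaster reasoned that a product with two small fused rings would lie high above the open chain. It reasoned that the step would therefore be strongly uphill, and that the transition state should look like the product. The forecaster judged the pairing of the ends to be unhelpful. In the forecaster's view C4 was the electron-rich end of the alkene, yet it would have to bond to oxygen and not to the carbonyl carbon. The forecaster argued that C7 would meet a carbon that carries two nitrogen substituents, so that no pull of charges could ease the closure. The forecaster mistakenly assumed that the amino and hydroxyl groups would steady any developing charge or radical character only weakly, though such groups in fact steady an adjacent positive charge or radical well. A very high barrier was expected from this reasoning. Both new bonds were expected to be short at the saddle point, and the carbon-carbon contact was expected to be the shorter of the two.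

The geometry comes before the energy. The located saddle point has a single imaginary frequency of 948i cm-1, and along the path the bonds change in one stage. For the new carbon-carbon bond the calculation gives C7-C6 at 1.65 Å at the transition state, against C7-C6 at 1.48 Å at the product end of the path; the blind forecast of 1.90 Å for C7-C6 at the transition state came out 0.25 Å too long. For the new carbon-oxygen bond the calculation gives C4-O8 at 2.01 Å, against C4-O8 at 1.47 Å at the product end of the path; the blind forecast of 2.00 Å for C4-O8 at the transition state came out 0.01 Å too short, which counts as a hit.

The next question is how much bonding these distances carry. Here by bond order is meant the Wiberg bond order in the IAO basis, by charge the IAO charge, at B3LYP-D3(BJ)/def2-SVP. The calculation gives C7-C6 with a bond order of 0.56 at the transition state and C4-O8 with a bond order of 0.37. The two former double bonds appear as C6-C4 with a bond order of 1.16 and C7-O8 with a bond order of 1.19. Counted as progress, C7-C6 stands at 63% of its change in bond order, and C4-O8 stands at 41% of its change in bond order. As the calculation has it, on average the two forming bonds stand at 52% of their change in bond order. On the position of the saddle point along the path: the blind forecast that the transition state would be late does not hold: the transition state is central.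

What remains is the height. Throughout, energies are given in electronic energy at ωB97M-V/def2-TZVP//B3LYP-D3(BJ)/def2-SVP in the gas phase, unless something else is named, and a barrier is counted from the minimum at the reactant end of the path. For the product the calculation gives a reaction energy of 62.5 kcal/mol in electronic energy between the minima at the two ends of the path at ωB97M-V/def2-TZVP//B3LYP-D3(BJ)/def2-SVP in the gas phase. For the climb to the saddle point the calculation gives a barrier of 95.9 kcal/mol in electronic energy above the minimum at the reactant end of the path at ωB97M-V/def2-TZVP//B3LYP-D3(BJ)/def2-SVP in the gas phase. On the barrier: the blind forecast of 62.0 kcal/mol for the barrier in electronic energy above the minimum at the reactant end of the path at ωB97M-V/def2-TZVP//B3LYP-D3(BJ)/def2-SVP in the gas phase came out 33.9 kcal/mol too low.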